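Notes to self on `N[C:8](N[CH2:7][CH2:1][OH:5])=[O:9]>>[O:5]=[CH2:1].N[C@:8]1([OH:9])N[CH2:7]1`. Start with what the drawing shows. The reactant `N[C:8](=[O:9])N[CH2:7][CH2:1][OH:5]` is a urea carrying a hydroxyethyl chain. C8 is the carbonyl carbon, double-bonded to O9, with a free amino group on one side and the substituted nitrogen on the other. That nitrogen holds the methylene C7, C7 is joined to the methylene C1, and C1 bears the hydroxyl oxygen O5 with its hydrogen H5. Counting C8, O9, H5, O5, C1, C7 gives the ring of six reacting atoms.

The bookkeeping comes next. O5-H5 breaks and O9-H5 forms, so the hydrogen moves from the hydroxyl oxygen to the carbonyl oxygen. C7-C1 breaks, which releases C1 and O5 as `[CH2:1]=[O:5]`; C1-O5 rises to a double bond. C8-C7 forms, and C8-O9 drops to a single bond. C7 and C8 already share the nitrogen between them, so the new bond closes a three-membered ring, giving `N[C@@:8]1([OH:9])[CH2:7]N1` with an amino group and a hydroxyl group on C8.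

What would one expect from the structures alone? The forecaster reasoned that trading the urea carbonyl for a small ring is a poor exchange, and it expected a high barrier on that account. The forecaster inferred that a product lying high above the reactant should give a transition state that looks like the product. On the sequence, the forecaster argued that C7 would have to stretch away from C1 before it could swing toward C8 across the nitrogen. It also expected a single passage over one saddle, with no hidden intermediate.

Now the walk along the path, with two conventions set down beforehand. For the energies, the level is B3LYP-D3(BJ)/def2-SVP in the gas phase and the energies are given in electronic energy, unless something else is named; a barrier is counted from the minimum at the reactant end of the path. For the bonds, bond orders are Wiberg bond orders in the IAO basis.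

At the reactant end of the stretch I look at where H5 sits between the two oxygens and at the distance from C7 to each of its carbon partners: 3% into the stretch of the path in which the bonds change, the electronic energy at B3LYP-D3(BJ)/def2-SVP in the gas phase stands at 54.5 kcal/mol above the minimum at the reactant end of the path; C8-C7 is 2.19 Å long (bond order 0.04), O9-H5 is 1.64 Å long (0.11), C7-C1 is 1.91 Å long (0.87), O5-H5 is 0.98 Å long (0.75).

Where does the saddle lie? The calculation says that the transition state comes at 56% of the stretch of the path in which the bonds change. On its character: the blind forecast that the transition state would be late holds: judged by how far the bond changes have come, the transition state is late.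

Next question: do the four bonds go as a group? For the hydrogen, along the path O5-H5 and O9-H5 change together. For the carbon skeleton, C7-C1 reaches half of its change at 46% of the stretch of the path in which the bonds change, whereas C8-C7 reaches half of its change at 63% of that stretch. On the sequence of these two: the blind forecast that C7-C1 would change before C8-C7 along the path holds: along the path C7-C1 changes before C8-C7.

Beyond the saddle the thing to watch is the ring closure at C8 and what remains between C7 and the departing formaldehyde carbon: 77% into the stretch of the path in which the bonds change, the electronic energy at B3LYP-D3(BJ)/def2-SVP in the gas phase stands at 83.2 kcal/mol above the minimum at the reactant end of the path; C8-C7 is 1.73 Å long (bond order 0.66), O9-H5 is 0.99 Å long (0.74), C7-C1 is 2.41 Å long (0.15), O5-H5 is 1.67 Å long (0.11).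

As for the shape of the profile, the blind forecast that the path would run in one stage holds: the path runs in one stage.

How high is the climb? The calculation gives an 87.1 kcal/mol barrier in electronic energy above the minimum at the reactant end of the path at B3LYP-D3(BJ)/def2-SVP in the gas phase. A single-point refinement on the same geometry gives an 89.4 kcal/mol barrier in electronic energy above the minimum at the reactant end of the path at ωB97M-V/def2-TZVP//B3LYP-D3(BJ)/def2-SVP in the gas phase. On the height, the blind forecast of 58.0 kcal/mol for the barrier in electronic energy above the minimum at the reactant end of the path at B3LYP-D3(BJ)/def2-SVP in the gas phase came out 29.1 kcal/mol too low.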